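`C[c:7]1o[n:9](C)[c:3](=[O:8])[cH:1]1`

Notes to self on the ring contraction pair. Bonds: N9-C7 forms and N9-C3 breaks, in the same step, and the reacting atoms N9, C7, C1 and C3 make a ring of four atoms at the transition state. Written out for the hydrogen member: `C[c:7]1o[n:9](C)[c:3](=[O:8])[cH:1]1>>C[C@@:7]1([CH:1]=[C:3]=[O:8])O[N:9]1C`. The five-membered ring of `C[c:7]1[cH:1][c:3](=[O:8])[n:9](C)o1` opens at N9-C3. A three-membered ring of C7, N9 and the ring oxygen closes, and C1, C3 and O8 are left hanging on C7 as a ketene arm, as drawn in `CN1O[C@@]1(C)C=C=O`.

What is changed: the group on C1. The hydrogen member carries a hydrogen there, the methyl member `C[c:7]1o[n:9](C)[c:3](=[O:8])[c:1]1C` a methyl group, giving `C[C:1](=[C:3]=[O:8])[C@:7]1(C)O[N:9]1C`. Everything else is identical. C1 itself has no part in the forming or breaking bond. It is the neighbour of both C7 and C3, the two carbons between which N9 is handed over, and it is one of the four ring atoms of the transition state.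

Questions to keep open while reading on. What does a methyl group on C1 do to the barrier? Does the transition state sit at the same place on the path in both members? Do the charges on C7, C3 and N9 respond to the swap? Where does the step end in energy?

Convention for the energies: unless something else is named, an energy here is an electronic energy at ωB97M-V/def2-TZVP on geometries from B3LYP-D3(BJ)/def2-SVP in the gas phase, and a barrier is counted from the minimum at the reactant end of the path. For the barrier, the calculation gives that from the hydrogen member to the methyl member the barrier in electronic energy above the minimum at the reactant end of the path at ωB97M-V/def2-TZVP//B3LYP-D3(BJ)/def2-SVP in the gas phase goes up by 2.9 kcal/mol, from 78.9 kcal/mol to 81.8 kcal/mol.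

Now the transition states, and for that a second convention: by bond order is meant the Wiberg bond order in the IAO basis, by charge the IAO charge, at B3LYP-D3(BJ)/def2-SVP. On position along the path, the calculation finds that the transition state is central in both members. Going through N9-C7, N9-C3 and the atoms at their ends, the calculation finds that the two members are about the same in the mean share of their change in bond order that the two forming and breaking bonds have made, the charge on C7, the charge on C3, the charge on N9 and the synchronicity, all at the transition state.

Then the end point of the step, where the calculation gives that the reaction energy in electronic energy between the minima at the two ends of the path at ωB97M-V/def2-TZVP//B3LYP-D3(BJ)/def2-SVP in the gas phase for the methyl member, 48.0 kcal/mol, is higher than that for the hydrogen member, 44.1 kcal/mol.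

For reference, the geometry's own level gives a barrier of 81.7 kcal/mol in electronic energy above the minimum at the reactant end of the path at B3LYP-D3(BJ)/def2-SVP in the gas phase for the hydrogen member. The counterpart is a barrier of 84.3 kcal/mol in electronic energy above the minimum at the reactant end of the path at B3LYP-D3(BJ)/def2-SVP in the gas phase for the methyl member.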